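`CC(C)(C)[C:8]1=[CH:7][C@H:11]2[N:5]=[N:10][C@:1]1(C)[N:3]=[N:4]2>>CC(C)(C)[c:8]1[c:1](C)[n:10][n:5][cH:11][cH:7]1.[N:4]#[N:3]`

`C[Si](C)(C)[C:8]1=[CH:7][C@H:11]2[N:5]=[N:10][C@:1]1(C)[N:3]=[N:4]2>>C[Si](C)(C)[c:8]1[c:1](C)[n:10][n:5][cH:11][cH:7]1.[N:4]#[N:3]`

Taken from left to right as drawn, the one reaction is a retro-Diels-Alder loss of dinitrogen from the bicyclic adduct of an azine and an alkyne and so is the other.

In the tert-butyl member and the trimethylsilyl member alike, the left-hand side is one bicyclic molecule with bridgeheads C1, which carries a methyl group, and C11, which carries a hydrogen. Three two-atom bridges join them: C8 and C7, drawn as a carbon-carbon double bond; N10 and N5, drawn as a nitrogen-nitrogen double bond; and N3 and N4, drawn the same way. The right-hand side is two molecules: dinitrogen, made of N3 and N4, and a six-membered aromatic ring of C1, C8, C7, C11, N5 and N10. Two bonds break, C1-N3 and N4-C11, and no new pair of atoms becomes bonded. N3-N4 goes from double to triple. C1-N10, C1-C8, C11-N5 and C11-C7, single on the left, gain double-bond character in the ring. N5-N10 and C7-C8, double on the left, become bonds of the aromatic ring. One group is changed: C8 carries a tert-butyl group in the tert-butyl member and a trimethylsilyl group in the trimethylsilyl member, on both sides. C8 is on neither broken bond; it stands next to C1, an end of C1-N3, and is itself an end of C1-C8.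

Structures are not part of the comparison: reactants and products are those of B3LYP-D3(BJ)/def2-SVP, and so are the harmonic frequencies; lower means further towards the negative; at 1.0 kcal/mol or less apart, two reaction energies are too close to call; either member's reaction energy is a difference between the separate, relaxed molecules of the two sides: right-hand side less left-hand side; the reaction energies compared come from the single level B3LYP-D3(BJ)/def2-SVP, for the gas phase; in the zero-point-corrected energy each molecule's electronic energy is raised by the zero-point energy of its harmonic vibrations.

In electronic energy, -57.8 kcal/mol is computed as the reaction energy of the tert-butyl member, -56.0 kcal/mol as that of the trimethylsilyl member: a difference of 1.8 kcal/mol, and the tert-butyl member lies lower.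

In the zero-point-corrected energy the tert-butyl member shows a reaction energy of -60.0 kcal/mol, the trimethylsilyl member one of -58.3 kcal/mol; the tert-butyl member's reaction energy is the lower of the two, by 1.7 kcal/mol.

Subtracting the tert-butyl member's reaction energy from the trimethylsilyl member's gives the energy of a formal exchange: the trimethylsilyl member's reaction forwards, the tert-butyl member's backwards.

From electronic energy to the zero-point-corrected energy, -2.2 kcal/mol is the shift of the tert-butyl member's reaction energy and -2.3 kcal/mol that of the trimethylsilyl member's; the difference was +1.8 kcal/mol and becomes +1.7 kcal/mol: a change of 0.1 kcal/mol.

For 48 pairs from 35 reactions of the class, the median sizes are 2.4 kcal/mol for the shift of a reaction energy and 0.1 kcal/mol for the change of a difference; in eight pairs out of ten the change stays at 0.2 kcal/mol or less; of 26 pairs with a lower member in electronic energy, that member is still the lower in the zero-point-corrected energy in 25, the other one in none, and the call is too close in 1; this pair is part of that count.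

In the case of one more pair from this class, take the difference as it stands in electronic energy and use that value in the zero-point-corrected energy: eight pairs out of ten stay within 0.2 kcal/mol; the ranking is kept in 25 of 26 ranked pairs; the 0.1 kcal/mol of a difference compares with 2.4 kcal/mol for a reaction energy on its own: at least double; agreement between the two settings is counted; the accuracy of the harmonic treatment is a separate matter.

In this pair the difference changes by 0.1 kcal/mol, within the rule's 0.2 kcal/mol; the tert-butyl member stays the lower member, in electronic energy and in the zero-point-corrected energy.

How often such an estimate holds was counted on some computed cases of the class; for further cases it may hold less often.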